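What happens to the barrier of this cycloaddition when an oxazol-2-yl ring replaces the cyclopropyl group on the alkene?

Let us start with what the drawings show. The cyclopropyl member is `O=c1o[cH:1][cH:2][cH:5][cH:9]1.C1CC1[CH:7]=[CH2:8]>>O=C1O[C@@H:1]2[CH:2]=[CH:5][C@H:9]1[C@@H:7](C1CC1)[CH2:8]2`, and the oxazol-2-yl member is `O=c1o[cH:1][cH:2][cH:5][cH:9]1.c1coc([CH:7]=[CH2:8])n1>>O=C1O[C@H:1]2[CH:2]=[CH:5][C@@H:9]1[C@H:7](c1ncco1)[CH2:8]2`. The diene `O=c1[cH:9][cH:5][cH:2][cH:1]o1` is the same in both. The group that varies sits on C7, an atom that gains a bond. C9-C7 forms at that end of the alkene, and C1-C8 forms at its bare methylene end. C1 carries the ring oxygen, and C9 stands next to the carbonyl carbon. Across the step, C7-C8, C1-C2 and C5-C9 drop to single bonds and C5-C2 rises to a double bond.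

From these structures the forecaster reasoned that a cyclopropyl group would give C7 some help through its bent bonds and would offer no pi system for conjugation. The forecaster reasoned that an oxazol-2-yl ring would draw on the alkene through its carbon between nitrogen and oxygen and would lower the alkene's empty orbital. It reasoned that the ring's pi system should spread out whatever character might build at C7. The forecaster expected the oxazol-2-yl member to have the lower barrier, and it guessed a size for the gap.

The setting, unless another is named: electronic energy, ωB97M-V/def2-TZVP//B3LYP-D3(BJ)/def2-SVP, the gas phase, with a barrier measured from the separated molecules. The blind forecast that the oxazol-2-yl member would have the lower barrier holds: the barrier in electronic energy above the separated molecules at ωB97M-V/def2-TZVP//B3LYP-D3(BJ)/def2-SVP in the gas phase for the oxazol-2-yl member, 17.6 kcal/mol, is lower than that for the cyclopropyl member, 20.4 kcal/mol. Now the size of the gap. The blind forecast of 2.5 kcal/mol for the gap by which the oxazol-2-yl member would lie below the other, both barriers taken in electronic energy above the separated molecules at ωB97M-V/def2-TZVP//B3LYP-D3(BJ)/def2-SVP in the gas phase, came out 0.3 kcal/mol too small, which counts as a hit. In the calculation, the barrier in electronic energy above the separated molecules at ωB97M-V/def2-TZVP//B3LYP-D3(BJ)/def2-SVP in the gas phase of the oxazol-2-yl member lies 2.8 kcal/mol below that of the cyclopropyl member.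

Now look at each member's transition state. Bond orders are Wiberg bond orders in the IAO basis, at B3LYP-D3(BJ)/def2-SVP. The transition state is early in both members. The group that varies stands on C7. The bond to ask about next is C9-C7. Here C9-C7 at the transition state of the oxazol-2-yl member, 2.56 Å, is longer than that bond at the transition state of the cyclopropyl member, 2.36 Å, and the share of its change in bond order that C9-C7 has made at the transition state of the cyclopropyl member, 33%, is larger than that at the transition state of the oxazol-2-yl member, 24%. Then comes C1-C8, at the methylene end. For this bond, C1-C8 at the transition state of the cyclopropyl member, 2.08 Å, is longer than that bond at the transition state of the oxazol-2-yl member, 1.96 Å, and the share of its change in bond order that C1-C8 has made at the transition state of the oxazol-2-yl member, 52%, is larger than that at the transition state of the cyclopropyl member, 46%.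

Each member also has its own pair of lengths. C9-C7 at the transition state of the cyclopropyl member, 2.36 Å, is longer than C1-C8, 2.08 Å. C9-C7 at the transition state of the oxazol-2-yl member, 2.56 Å, is longer than C1-C8, 1.96 Å, and at the transition state of the oxazol-2-yl member, C1-C8 is further along than C9-C7.

Where the step ends, the reaction energy in electronic energy between the separate, relaxed molecules of the two sides at ωB97M-V/def2-TZVP//B3LYP-D3(BJ)/def2-SVP in the gas phase for the cyclopropyl member, -30.7 kcal/mol, and that for the oxazol-2-yl member, -29.7 kcal/mol, are about the same.

Does the barrier go along with the C1-C8 distance at the transition state?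

In this pair the lower barrier in electronic energy above the separated molecules at ωB97M-V/def2-TZVP//B3LYP-D3(BJ)/def2-SVP in the gas phase goes with the shorter C1-C8 distance at the transition state.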